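`C[CH:2]=[C:3]=O.Fc1cc(F)cc([CH:7]=[O:4])c1`

Start with what the drawn structures show, before asking anything of an energy. The partner `C[CH:2]=[C:3]=O` has a methyl group on C2 and its oxygen on C3. The aldehyde carbon C7 carries the group that differs. It is the 3,5-difluorophenyl group in `[O:4]=[CH:7]c1cc(F)cc(F)c1` and the 2-chlorophenyl group in `[O:4]=[CH:7]c1ccccc1Cl`. Two bonds form, C2-C7 and C3-O4, and the product `C[C@H:2]1[C:3](=O)[O:4][C@H:7]1c1cc(F)cc(F)c1` has a four-membered ring. The change therefore sits directly on an atom that gains a bond. Its halogens stand further off on the aryl ring. The chlorine is ortho to the ring carbon bearing C7, and the two fluorines are meta to it.

What can be claimed from this alone? The forecaster reasoned that the electrophilicity of C7 would govern much of the barrier. It expected the two meta fluorines to activate C7 with no cost near the forming bonds. It expected the single ortho chlorine to withdraw less and to hinder C2 as the ring closes. The forecaster concluded that the 3,5-difluorophenyl member would have the lower barrier, and it guessed the size of the gap.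

What follows is electronic energy at ωB97M-V/def2-TZVP on geometries from B3LYP-D3(BJ)/def2-SVP in the gas phase wherever nothing else is named, with each barrier counted from the separated molecules. On the ordering of the two barriers, the blind forecast that the 3,5-difluorophenyl member would have the lower barrier does not hold: the barrier in electronic energy above the separated molecules at ωB97M-V/def2-TZVP//B3LYP-D3(BJ)/def2-SVP in the gas phase for the 2-chlorophenyl member, 22.1 kcal/mol, is lower than that for the 3,5-difluorophenyl member, 24.3 kcal/mol. The blind forecast of 1.5 kcal/mol for the gap by which the 3,5-difluorophenyl member would lie below the other, both barriers taken in electronic energy above the separated molecules at ωB97M-V/def2-TZVP//B3LYP-D3(BJ)/def2-SVP in the gas phase, came out 3.7 kcal/mol too large. Read member against member, the barrier in electronic energy above the separated molecules at ωB97M-V/def2-TZVP//B3LYP-D3(BJ)/def2-SVP in the gas phase of the 2-chlorophenyl member lies 2.2 kcal/mol below that of the 3,5-difluorophenyl member.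

What must be known next is what each transition state looks like. Bond orders are Wiberg bond orders in the IAO basis, at B3LYP-D3(BJ)/def2-SVP. The group that differs stands on C7. The bond to ask about is C2-C7, and then C3-O4. How long is each, and how far has each come? The two members are about the same in the C2-C7 distance, the C3-O4 distance, the mean share of their change in bond order that the two forming bonds have made and the synchronicity, all at the transition state. Which bond has moved on in the 3,5-difluorophenyl member? At the transition state of the 3,5-difluorophenyl member, C3-O4 is further along than C2-C7. Where on the path does the saddle point sit? The transition state is early in both members.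

And where does the step end? The reaction energy in electronic energy between the separate, relaxed molecules of the two sides at ωB97M-V/def2-TZVP//B3LYP-D3(BJ)/def2-SVP in the gas phase for the 3,5-difluorophenyl member, -32.5 kcal/mol, is higher than that for the 2-chlorophenyl member, -34.9 kcal/mol.

One check remains, on the level used for the geometries themselves. Does the ordering of the barriers stand there too? The barrier in electronic energy above the separated molecules at B3LYP-D3(BJ)/def2-SVP in the gas phase for the 2-chlorophenyl member, 17.1 kcal/mol, is lower than that for the 3,5-difluorophenyl member, 18.8 kcal/mol.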